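`Fc1cccc(F)c1C#Cc1ccnc2c[c:1]([Br:3])ccc12.[Cu:2]<-1([N:4]2CCCC2=O)<-[n]2c(cc(C(C)(C)C)cc2)-c2[n]1ccc(C(C)(C)C)c2`

Three nitrogens sit next to copper Cu2: the pair in the linked pyridine rings, each ring with a tert-butyl group, and N4, the ring nitrogen beside a carbonyl carbon. The step joins this copper complex to a bromoquinoline, whose pyridine ring carries a carbon-carbon triple bond ending in a difluorophenyl ring, and it reads as follows.

`Fc1cccc(F)c1C#Cc1ccnc2c[c:1]([Br:3])ccc12.[Cu:2]<-1([N:4]2CCCC2=O)<-[n]2c(cc(C(C)(C)C)cc2)-c2[n]1ccc(C(C)(C)C)c2>>[Cu:2]<-1([Br:3])(<-[n]2c(cc(C(C)(C)C)cc2)-c2cc(C(C)(C)C)cc[n]12)([N:4]1CCCC1=O)[c:1]1cc2c(c(ccn2)C#Cc2c(cccc2F)F)cc1`

At the start Cu2 bears di-tert-butylbipyridine and a deprotonated pyrrolidinone. At the start the two molecules form one complex. An arrow in the drawing is a bond whose two electrons come from the ligand. The energies and geometries were computed with the neural network potential OrbMol v2. C1 is a ring carbon of the benzene half of the quinoline, and Br3 is the only bromine in the drawing. As drawn, Cu2-C1 and Cu2-Br3 form while C1-Br3 breaks. The triple bond, both fluorines and both tert-butyl groups appear unchanged at the end, where Cu2 carries C1, Br3, N4 and the pair of pyridine nitrogens. What happens here is the cleavage of an aryl-halogen bond at a neutral copper complex, an oxidative addition. The drawing leaves several matters open. Is the aryl halide already on the copper when the step begins? Which spin state does the complex hold? How far has C1-Br3 stretched by the saddle point, and how tight are the new contacts there? What does the climb cost, and where does the end lie against the start? The three points answer these in turn.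

The aryl halide is not yet bound to Cu2 at the start, and its approach is part of the climb. The complex was taken as a singlet throughout. The carbon-bromine distance comes first. C1-Br3 is 1.90 Å before the step, 2.27 Å at the saddle and 2.93 Å after the step. The contacts to the metal follow. At the transition state Cu2-C1 is 2.01 Å, after the step 1.89 Å. Cu2-Br3 is 2.37 Å in the transition structure and 2.31 Å after the step. At the transition state Cu2-N4 is 1.96 Å, after the step 1.89 Å. The angles at the metal complete the picture of its surroundings. At the transition state the angle C1-Cu2-Br3 is 62°, after the step 88°. The angle N4-Cu2-C1 is 92° at the transition state and 83° after the step.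

OrbMol v2 approximates ωB97M-V/def2-TZVPD, and a small network taught at this level on similar steps corrected the electronic energies. Zero-point energy is left out of the electronic energies. Gas-phase electronic energy is meant, counted from the starting minimum, except where stated. The step requires a climb of 33.8 kcal/mol in electronic energy to the saddle point. A single arrangement and conformer of the partners was followed, and a lower one is not ruled out. The second minimum sits 26.7 kcal/mol above the first in electronic energy. From there the complex faces an activation barrier of 7.1 kcal/mol in electronic energy for the way back. The thermal terms come from the potential without the correction. With those terms the step carries a barrier that comes to 31.9 kcal/mol in free energy (298 K, one atmosphere, low modes treated after Grimme), and in free energy at 298 K the end lies at 23.9 kcal/mol against the start. One nitrogen of the chelating ligand is held only loosely by copper once this step has ended.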